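Which bonds have to be made and broken in `CC(C)(C)C[C:6](C)=[O+:8][BH3-:9]>>CC(C)(C)C[C@H:6](C)[O:8][BH2:9]`? H9-C6 forms and B9-H9 breaks, and those are the two bonds that appear or vanish in the drawing. So follow H9: on the left it stands on boron, B9, and on the right it stands on carbon, C6. One molecule is drawn on each side, so nothing comes in and nothing leaves, and the whole change happens within a single step.

What else differs between the two sides? Look at C6 and O8. C6-O8 is drawn as a double bond on the left, and it drops to a single bond on the right. O8 is joined to B9 on both sides, so boron never leaves the oxygen in this step.

Now count the hydrogens on boron. B9 carries three on the left, H9 among them, and two on the right.

What about the formal charges? On the left, O8 is drawn with a plus charge and B9 with a minus charge. On the right, neither atom bears a formal charge, and O8 has two single bonds, one to C6 and one to B9.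

And the carbon skeleton? C6 bears a methyl group and a methylene group, and that methylene carries a tert-butyl group. This chain is drawn alike on both sides. On the right, C6 holds four different groups: the former H9, O8, the methyl and the methylene. So C6 is a stereocentre in the product, and the drawing gives it one configuration.

How high is the pass that H9 has to cross? No structure was relaxed in a solvent: each number there rests on single points at the gas-phase geometries and is set against the gas phase; energies are electronic, at B3LYP-D3(BJ)/def2-SVP, the barrier counted from the minimum at the reactant end of the path; 0.5 kcal/mol or less counts as about the same. The transfer of H9 from B9 to C6 comes out of the calculation with a barrier of 17.1 kcal/mol in the gas phase. For acetonitrile, the conductor-like model raises the barrier by 2.8 kcal/mol; SMD raises it by 3.5 kcal/mol. For toluene, the conductor-like model raises the barrier by 1.5 kcal/mol; SMD raises it by 1.7 kcal/mol. Of the two solvents in the conductor-like model, acetonitrile gives the higher barrier, by 1.3 kcal/mol. Charges are IAO charges. The named atoms are H9, the hydrogen drawn on boron in the reactant, C6, the carbonyl carbon, O8, the carbonyl oxygen, and B9, the boron on that oxygen; at them H9-C6 forms, B9-H9 breaks and C6-O8 drops to a single bond. Signs aside, the named atoms bear 0.13 e more charge at the transition state than at the reactant end of the path. In every 100 steps computed alike whose named atoms bear over 0.10 e more charge, signs aside, at the transition state, acetonitrile in the conductor-like model lowers the barrier in 62, raises it in 17 and leaves it about the same in 21: this step belongs to the 17 with the higher barrier; in SMD acetonitrile raises this step's barrier.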